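Which bonds change in the step `C[S@:9](=O)c1ncco1.Clc1ccc([C:1](=[O:5])[O:3][OH:4])cc1>>C[S@:9](=O)(c1ncco1)=[O:4].Clc1ccc([C:1]([OH:5])=[O:3])cc1`, and where does its barrier stand among the steps of its class?

S9-O4 and H4-O5 have to be made, and O4-H4 and O4-O3 have to be broken. As drawn, from left to right, this step is an oxidation of a sulfoxide to a sulfone by a peracid. The barrier is computed for the neutral sulfoxide and the neutral peracid in the gas phase, so it gives no rate, and this step alone does not show how a sulfoxide compares with its sulfide.

The sulfoxide stands on the left of the drawing beside the peracid. Its sulfur, S9, is a stereocentre as drawn and bears three groups: a methyl group, an oxygen joined by a double bond, and an oxazole ring. That ring has five atoms, namely three carbons, one nitrogen and one oxygen. The ring carbon bonded to S9 lies between the ring nitrogen and the ring oxygen.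

The peracid is a benzene ring bearing a chlorine and a peroxy acid group. C1 bears the benzene ring, O5 by a double bond and O3 by a single bond. O3 is bonded to C1 and O4, and O4 carries H4. The chlorine stands para to C1.

In the sulfone, S9 bears two oxygens, the one it had and the new O4. The other product is a carboxylic acid in which the former H4 is bonded to O5. There, C1-O5 drops to a single bond and O3-C1 rises to a double bond, and O3 bears C1 alone.

Electronic energies in the gas phase, barriers from the separated molecules; both levels on geometries from B3LYP-D3(BJ)/def2-SVP. +0.4 kcal/mol: by so much this step's barrier moves from B3LYP-D3(BJ)/def2-SVP, 8.9 kcal/mol, to B3LYP-D3(BJ)/def2-TZVP, 9.3 kcal/mol. Eight of ten of the 44 steps of its class computed alike show a move between +0.3 kcal/mol and +1.9 kcal/mol, with a median of +1.0 kcal/mol: this step lies inside that span. Take the barrier at B3LYP-D3(BJ)/def2-SVP of a next step computed alike and add the median of its class; the barrier at B3LYP-D3(BJ)/def2-TZVP should lie within 0.9 kcal/mol of that: it held in eight of ten or more of these steps. If nothing is added, this step's barrier at B3LYP-D3(BJ)/def2-SVP is 0.4 kcal/mol off the one at B3LYP-D3(BJ)/def2-TZVP; with the median added the sum reads 9.9 kcal/mol and misses by 0.6 kcal/mol: within the allowance; for this one step adding the median widens the miss. This step is one of the 44 steps counted.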